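`COC(=O)[C:3](C#N)=[N+:5]=[N-:1].CO/[CH:6]=[CH:7]/C`

Notes to self, one step only. Start with what hangs where. On the diazo side, C3 carries the ester group and the cyano group, and a double bond joins it to N5. N5 bears the formal plus charge and the terminal N1 bears the formal minus charge. On the alkene side, C6 carries the methoxy group and C7 carries the methyl group, and each of the two also has one hydrogen. The atom attached to C6 through the substituent is an oxygen, and the one attached to C7 is a carbon.

The step as drawn, with labels on the reacting atoms: `COC(=O)[C:3](C#N)=[N+:5]=[N-:1].CO/[CH:6]=[CH:7]/C>>COC(=O)[C@@:3]1(C#N)[N:5]=[N:1][C@@H:6](OC)[C@@H:7]1C`.

The step drawn here, read from left to right, is a 1,3-dipolar cycloaddition of a diazo compound to an alkene.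

Reading the two sides against each other, C3 gets joined to C7 and N1 gets joined to C6. Two bonds form, C3-C7 and N1-C6. C3-N5 drops to a single bond, and C7-C6 drops to a single bond. N5 and N1 stay linked to each other. The product as drawn holds a five-membered ring. Going round it: C3, N5, N1, C6, C7, then back to C3. C3 keeps the ester group and the cyano group and now has N5 and C7 as ring neighbours. C6 keeps the methoxy group and has N1 as a neighbour, and C7 keeps the methyl group and has C3 as a neighbour. The product drawing has no formal charges left, and it marks C3, C6 and C7 as stereocentres.

For these notes, what follows is electronic energy at B3LYP-D3(BJ)/def2-SVP in the gas phase wherever nothing else is named, with each barrier counted from the complex of the two partners. Throughout, bond orders are Wiberg bond orders in the IAO basis and charges are IAO charges.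

The pairs to watch are C3 with C7 and N1 with C6, and at 2% of the stretch of the path in which the bonds change the electronic energy at B3LYP-D3(BJ)/def2-SVP in the gas phase is 12.8 kcal/mol above the complex of the two partners, with C3-C7 at 2.64 Å (bond order 0.05), N1-C6 at 2.56 Å (0.06).

Where does the transition state lie? The transition state comes at 41% of the stretch of the path in which the bonds change. How high is it? The calculation finds a barrier in electronic energy above the complex of the two partners at B3LYP-D3(BJ)/def2-SVP in the gas phase that comes to 24.3 kcal/mol. Next to that stands a barrier in electronic energy above the complex of the two partners at ωB97M-V/def2-TZVP//B3LYP-D3(BJ)/def2-SVP in the gas phase that comes to 27.6 kcal/mol.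

How far have the bonds come at the transition state? Judged by how far the bond changes have come at the transition state, 38% on average (under 40% early, over 60% late), the transition state is early; the per cent of the stretch says where it lies on the way, which is another measure. Which of N1-C6 and C3-C7 has come further there? At the transition state, N1-C6 and C3-C7 are about equally far along. Do the two change together or one after the other? Along the path N1-C6 and C3-C7 change together. Along the path the bonds change in one stage. Bond by bond, C3-C7 reaches half of its change at 50% of the stretch of the path in which the bonds change, and N1-C6 reaches half of its change at 49% of that stretch.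

Now C3 with C7 and N1 with C6 once more: at 50% of the stretch of the path in which the bonds change the electronic energy at B3LYP-D3(BJ)/def2-SVP in the gas phase is 23.4 kcal/mol above the complex of the two partners, with C3-C7 at 2.12 Å (bond order 0.48), N1-C6 at 2.09 Å (0.47).

The point at 50% of that stretch is not the path's end: its energy stands 38.8 kcal/mol above the minimum at the product end of the path. In the calculation the step has a -15.4 kcal/mol reaction energy in electronic energy between the minima at the two ends of the path at B3LYP-D3(BJ)/def2-SVP in the gas phase. B3LYP-D3(BJ)/def2-SVP puts this step's reaction energy too high: on the same geometries ωB97M-V/def2-TZVP gives -25.5 kcal/mol.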